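`C[C:2]#[N+:7][O-:1].O=C1C=CC(=O)N1C[CH:8]=[CH2:9]>>C[C:2]1=[N:7][O:1][CH2:9][C@H:8]1CN1C(=O)C=CC1=O`

`[CH:2]#[N+:7][O-:1].O=C1C=CC(=O)N1C[CH:8]=[CH2:9]>>O=C1C=CC(=O)N1C[C@H:8]1[CH:2]=[N:7][O:1][CH2:9]1`

The pair shown is made of two reactions of a single class: each time, from left to right as drawn, a 1,3-dipolar cycloaddition of a nitrile oxide to an alkene.

One group separates the two reactions: C2 bears a methyl group in the methyl member and a hydrogen atom in the hydrogen member. On the left-hand side of each reaction stand two molecules. One is the nitrile oxide, whose chain runs from C2 through N7 to O1, with a positive formal charge on N7 and a negative formal charge on O1. The other is the alkene, whose double bond C8-C9 ends in a methylene carbon, C9, while C8 is tied through a further methylene group to the nitrogen of a five-membered imide ring. On the right-hand side stands one molecule, in which a new five-membered ring holds C2, N7, O1, C9 and C8. Two bonds form, in both members the same: C2-C8 and O1-C9. C2-N7, a triple bond on the left-hand side, is a double bond on the right-hand side, and C8-C9 drops to a single bond. The formal charges on N7 and O1 are gone. The changed group is bonded directly to C2, an atom whose bonds change, on both sides: on the left-hand side C2 is the carbon end of the chain, bonded to N7 alone, and on the right-hand side it is the ring carbon bonded to N7 and C8.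

Only the kind of energy changes; level and medium stay B3LYP-D3(BJ)/def2-SVP and the gas phase; right-hand side less left-hand side, taken between the separate, relaxed molecules of the two sides: that is either member's reaction energy; the structures of reactants and products were optimised once, at B3LYP-D3(BJ)/def2-SVP, and their harmonic frequencies come from that level too; lower means more negative or less positive, and a lower member is named only where the two differ by more than 1.0 kcal/mol; a molecule's zero-point-corrected energy takes in, beside the electronic energy, the energy that its harmonic vibrations keep at absolute zero.

The reaction energies in electronic energy are -45.9 kcal/mol (the methyl member) and -45.3 kcal/mol (the hydrogen member), 0.6 kcal/mol from each other: no lower member is named.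

In the zero-point-corrected energy the reaction energy of the methyl member is -41.1 kcal/mol and that of the hydrogen member -39.6 kcal/mol; the difference comes to 1.5 kcal/mol, and the lower value belongs to the methyl member.

On paper, the hydrogen member's reaction forwards and the methyl member's backwards add up to an exchange, whose energy is the hydrogen member's reaction energy less the methyl member's.

The methyl member's reaction energy shifts by +4.8 kcal/mol between electronic energy and the zero-point-corrected energy; the hydrogen member's shifts by +5.7 kcal/mol; with its sign, the difference is +0.6 kcal/mol before and +1.5 kcal/mol after the change, 0.9 kcal/mol apart.

From 961 reactions of this class 865 pairs were formed and counted: 0.3 kcal/mol is the median size of a difference's change, 3.8 kcal/mol that of a reaction energy's shift; in eight pairs out of ten the change is 0.6 kcal/mol or less; a lower member is named in electronic energy in 624 pairs; in the zero-point-corrected energy that member stays lower in 595, gives way in none, and the call is too close in 29; this pair is one of the pairs counted for the class.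

If a further pair from the class is to be judged, take the difference in the zero-point-corrected energy to be its value in electronic energy: within 0.6 kcal/mol of that value eight times out of ten; of the 624 ranked pairs the ranking survives in 595; one reaction energy alone shifts by 3.8 kcal/mol in the median, at least double the 0.3 kcal/mol of a difference; the accuracy of the harmonic treatment is not what these counts test.

Carried over unchanged, this pair's difference would be off by 0.9 kcal/mol, outside the 0.6 kcal/mol allowed; and a ranking is possible in the zero-point-corrected energy (the methyl member lower) but not in electronic energy.

How often such an estimate holds was counted on some computed cases of the class; for further cases it may hold less often.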